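`c1cc(/[CH:3]=[CH:2]\[CH2:1][O:8][CH:7]=[CH2:9])ccn1`

Two bonds carry this rearrangement: C9-C3 forms and O8-C1 breaks. In the reactant `c1cc(/[CH:3]=[CH:2]\[CH2:1][O:8][CH:7]=[CH2:9])ccn1` the allylic methylene C1 is held to the vinyl ether oxygen O8, and the terminal methylene C9 lies at the other end of a chain of six atoms that runs from C3 through C2, C1, O8 and C7. Around the two principal changes the remaining bonds of that chain are redrawn. C7-O8 rises to a double bond and C9-C7 drops to a single bond, which turns the vinyl ether into an aldehyde. C1-C2 rises to a double bond and C2-C3 drops to a single bond, which moves the alkene away from the pyridyl ring. The product `c1cc([C@H:3]([CH2:9][CH:7]=[O:8])[CH:2]=[CH2:1])ccn1` has a new stereocentre at C3, the carbon that bears the pyridyl group. At the saddle point the reacting atoms form a ring of six atoms, a chair.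

The saddle point and the minima on both sides were optimised at B3LYP-D3(BJ)/def2-SVP in the gas phase, and every other level discussed below is a single point on those geometries. What remains open is a matter of numbers. How high is the barrier of this step, and by how much does the value differ when another level is applied to the same stationary points? For the energies a convention is needed: barriers are counted from the reactant at its lowest located minimum; unless something else is named they are given in electronic energy, in the gas phase, at B3LYP-D3(BJ)/def2-SVP.

The shifts come first, with the level that keeps the functional of the optimisation taken at the start. According to the single points, in electronic energy in the gas phase, the change from B3LYP-D3(BJ)/def2-SVP to B3LYP/6-31G(d)//B3LYP-D3(BJ)/def2-SVP raises the barrier, counted from the reactant at its lowest located minimum, by 2.2 kcal/mol (this shift includes the effect of dropping the dispersion correction). For the second of the other levels, in electronic energy in the gas phase, the change from B3LYP-D3(BJ)/def2-SVP to PBE0-D3(BJ)/def2-TZVP//B3LYP-D3(BJ)/def2-SVP raises the barrier, counted from the reactant at its lowest located minimum, by 1.6 kcal/mol.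

What this case shows is limited to these three levels and this one saddle point. As for the barriers themselves, with the saddle point and the minima on both sides kept as optimised at B3LYP-D3(BJ)/def2-SVP, the barrier in electronic energy above the reactant at its lowest located minimum in the gas phase comes to 30.4 kcal/mol at B3LYP-D3(BJ)/def2-SVP, 32.6 kcal/mol at B3LYP/6-31G(d) and 32.0 kcal/mol at PBE0-D3(BJ)/def2-TZVP.

The same question can be put to the energy of the reaction as a whole. The geometry's own level yields a -14.1 kcal/mol reaction energy in electronic energy between the separate, relaxed molecules of the two sides at B3LYP-D3(BJ)/def2-SVP in the gas phase. The first set of single points leads to a -12.4 kcal/mol reaction energy in electronic energy between the separate, relaxed molecules of the two sides at B3LYP/6-31G(d)//B3LYP-D3(BJ)/def2-SVP in the gas phase. The second set provides a -14.7 kcal/mol reaction energy in electronic energy between the separate, relaxed molecules of the two sides at PBE0-D3(BJ)/def2-TZVP//B3LYP-D3(BJ)/def2-SVP in the gas phase.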